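`C/[N+:2]([CH2-:8])=[CH:3]\C#N.N#CC[CH:6]=[CH2:7]`

A cyano group sits directly on C3 of `C/[N+:2]([CH2-:8])=[CH:3]\C#N`, and a methyl group sits on N2, the atom between C3 and the methylene end C8. In the alkene `N#CC[CH:6]=[CH2:7]`, a cyanomethyl group hangs on C6, and C7 is a methylene end. On the other side of the arrow stands `C[N:2]1[CH2:8][CH2:7][C@H:6](CC#N)[C@H:3]1C#N`, a saturated five-membered ring with one nitrogen in it. As drawn, from left to right, this step is a 1,3-dipolar cycloaddition of an azomethine ylide to an alkene.

The ylide is drawn with a positive charge on N2 and a negative charge on C8, and N2 is double-bonded to C3. Besides its cyano group, C3 holds one hydrogen, and C8 holds two. In the alkene, C6 holds one hydrogen and C7 holds two. The new bonds are C3-C6 and C8-C7: two bonds form, and no bond is cut outright. C6-C7 drops to a single bond. The carbon-nitrogen double bond of the ylide is drawn single in the product, which carries no formal charges. The ring runs N2, C8, C7, C6, C3 and back to N2. C3 and C6 are neighbours in that ring, both drawn as stereocentres, with the cyano group on C3 and the cyanomethyl group on C6.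

One set of geometries, optimised at B3LYP-D3(BJ)/def2-SVP, serves both levels; all energies are electronic energies in the gas phase; by reaction energy is meant the difference between the separate, relaxed molecules of the two sides. At B3LYP-D3(BJ)/def2-SVP this step's reaction energy is -58.8 kcal/mol; at B3LYP-D3(BJ)/def2-TZVP it is -52.4 kcal/mol: a shift of +6.4 kcal/mol. Among the 449 steps counted for this class, the shift has its median at +6.7 kcal/mol; +5.9 kcal/mol to +8.0 kcal/mol holds eight of ten; this step is among those counted and lies inside that span. With a further step of this class in hand, the class's rule gives that step's reaction energy at B3LYP-D3(BJ)/def2-TZVP as the one at B3LYP-D3(BJ)/def2-SVP plus 6.7 kcal/mol, with a margin of 1.3 kcal/mol, that span's farthest reach from its median; the margin tells how well the one level can stand in for the other in this class, not how accurate either is. For this step the rule yields -58.8 kcal/mol plus 6.7 kcal/mol, that is -52.1 kcal/mol; at B3LYP-D3(BJ)/def2-TZVP the calculation gives -52.4 kcal/mol, 0.3 kcal/mol away, inside the margin. This step's reaction energy is better taken from ωB97M-V/def2-TZVP, which on the same geometries gives -65.9 kcal/mol.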